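`COC(=O)C[CH-:2][S@@+:3](C)[C:6](C)(C)[CH3:1]>>COC(=O)C[CH2:2][S:3]C.C[C:6](C)=[CH2:1]`

`C[S@+:3]([CH-:2]c1ccco1)[C:6](C)(C)[CH3:1]>>C[S:3][CH2:2]c1ccco1.C[C:6](C)=[CH2:1]`

Each of the two reactions drawn here, read from left to right, is an alpha',beta elimination of a free sulfonium ylide over five centres, the ylide carbon taking the beta hydrogen, giving an alkene and a sulfide.

The single change between the two structures is the group on C2: the (methoxycarbonyl)methyl member has a (methoxycarbonyl)methyl group there, the 2-furyl member a 2-furyl group. In the (methoxycarbonyl)methyl member a methylene carbon links C2 to the ester group. In the 2-furyl member a ring carbon is bonded straight to C2. That ring has five atoms, four of them carbon and one oxygen. In each member the group stands directly on an atom that takes on a new bond in the reaction. In both, C2 carries the negative charge and one hydrogen, and it is bonded to the positively charged sulfur S3. S3 also carries a methyl group and a tert-butyl group, whose central carbon is C6. C1 is one of the three methyl carbons on C6, and H1 is one of its hydrogens. In both reactions H1-C2 forms, H1-C1 breaks, C6-S3 breaks, and C1-C6 rises to a double bond. The tert-butyl group leaves as isobutene, `C=C(C)C`, from each member. The sulfide keeps S3, its methyl group and C2, which now has two hydrogens beside the varied group: `COC(=O)CCSC` from the (methoxycarbonyl)methyl member and `CSCc1ccco1` from the 2-furyl member.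

The zero of both barriers is the reactant at its lowest located minimum; all barriers here come from one level, B3LYP-D3(BJ)/def2-SVP, in the gas phase; at 1.0 kcal/mol or less a gap counts as too close to call; one set of geometries, from B3LYP-D3(BJ)/def2-SVP, serves both kinds of energy, and the harmonic frequencies come from there too; for the free energies every molecule counts as an ideal gas at 1 atm and 298.15 K.

The barriers in electronic energy are 10.5 kcal/mol for the (methoxycarbonyl)methyl member and 14.1 kcal/mol for the 2-furyl member: the two lie 3.6 kcal/mol apart, and the (methoxycarbonyl)methyl member has the lower barrier.

The (methoxycarbonyl)methyl member's barrier stands at 9.0 kcal/mol and the 2-furyl member's at 11.5 kcal/mol in free energy; between the two lies a gap of 2.5 kcal/mol, the (methoxycarbonyl)methyl member being the lower.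

The barriers move by -1.5 kcal/mol for the (methoxycarbonyl)methyl member and by -2.6 kcal/mol for the 2-furyl member between electronic energy and free energy; the gap, the 2-furyl member's barrier less the (methoxycarbonyl)methyl member's, goes from +3.6 kcal/mol to +2.5 kcal/mol: a move of 1.1 kcal/mol.

Across 40 counted pairs of 33 reactions in this class, barriers move by 2.1 kcal/mol in the median, gaps by 0.4 kcal/mol, each taken without its sign; in eight of ten pairs the gap moves by 0.8 kcal/mol at most; of the 24 pairs whose gap is called in electronic energy, the order in free energy is the same in 21, the reverse in none and too close to call in 3; this pair is one of those counted.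

Should a further pair of this class come up, the gap in free energy is usually found within 0.8 kcal/mol of the gap in electronic energy; against a gap's 0.4 kcal/mol, a barrier's own median move is 2.1 kcal/mol: twice as much or more; what is counted is what the change of the kind of energy does to a pair's gap, not the error of the harmonic treatment.

This pair's own move of the gap, 1.1 kcal/mol, lies beyond the 0.8 kcal/mol that covers eight cases of ten; the pair's order holds: the (methoxycarbonyl)methyl member has the lower barrier in electronic energy and in free energy.

How often such an estimate holds was counted on some computed cases of the class; for further cases it may hold less often.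

Outside that comparison, on the same geometries, the more reliable ωB97M-V/def2-TZVP gives electronic barriers of 20.8 kcal/mol for the (methoxycarbonyl)methyl member and 23.7 kcal/mol for the 2-furyl member.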